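Start with what hangs on the triple bond of `[CH:9]#[C:5]Cc1cccnc1`. C9 is the end carbon of that triple bond and carries one hydrogen and nothing else. C5, its partner, carries a methylene group, and that methylene links the chain to a pyridine ring. The ring has six atoms, five carbons and one nitrogen, and the chain is attached to a ring carbon with one ring carbon between it and the ring nitrogen. The other molecule, `[NH:4]=[NH:6]`, is diimide: two nitrogens, N4 and N6, joined by a double bond, with H4 on N4 and H6 on N6. Neither molecule carries a formal charge.

Both hydrogens of diimide go over to the triple bond. In the same step, H4-N4 breaks and H4-C9 forms, while N6-H6 breaks and H6-C5 forms. That makes two bonds that form and two that break. C9-C5 is drawn triple on the left of the equation and double on the right, and N4-N6 is drawn double on the left and triple on the right.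

From the nitrogen side comes `[N:4]#[N:6]`, a nitrogen molecule made of N4 and N6 with no hydrogen left on it. From the carbon side comes `[CH2:9]=[CH:5]Cc1cccnc1`. C9 now closes the chain as a methylene end, carrying its original hydrogen and the former H4. C5 carries the former H6 and keeps the methylene group it had in the reactant. That methylene group and the pyridine ring have no bond on the list of changes, and the ring is attached at the same ring carbon in the product.

For this reaction's class there is a card, counted over 43 reactions that we computed ourselves; as drawn, each is a diimide reduction of an alkyne, and each has a path that joins its two ends; all of them pair diimide in its cis form with ethyne or another terminal alkyne. At ωB97M-V/def2-TZVP//B3LYP-D3(BJ)/def2-SVP in the gas phase, all energies are electronic; a barrier counts from the separated molecules. From 2.1 kcal/mol to 3.9 kcal/mol run the middle eight tenths of the card's barriers; the median of all is 3.4 kcal/mol. How far such an estimate carries, the members show: left out in turn and given the median of the others, they are missed by 0.6 kcal/mol on the mean; for 95% of them the estimate lies within two kcal/mol. The card's estimate for this reaction, made without it, comes to 3.4 kcal/mol. Its calculated barrier is 3.7 kcal/mol. Against the card's middle eight tenths this barrier lies inside the span. The estimate missed by 0.3 kcal/mol, too low; that is about as large as the card's mean error of 0.6 kcal/mol. At the saddle point, H4-C9: between 1.67 Å and 1.75 Å in eight of ten of the card's reactions, 1.72 Å by the card's estimate, 1.72 Å in the calculation; H6-C5: between 1.72 Å and 1.78 Å in eight of ten of the card's reactions, 1.75 Å by the card's estimate, 1.74 Å in the calculation; H4-N4: between 1.11 Å and 1.13 Å in eight of ten of the card's reactions, 1.11 Å by the card's estimate, 1.12 Å in the calculation; N6-H6: between 1.10 Å and 1.11 Å in eight of ten of the card's reactions, 1.11 Å by the card's estimate, 1.11 Å in the calculation. As judged by how far its bonds have changed, the saddle point is early.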